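Start with what you can read off the drawing, `CC[B:1](CC)[CH2:5][C:2](COC(C)=O)=[O:7]>>CC[B:1](CC)[O:7][C:2](COC(C)=O)=[CH2:5]`: which groups sit on the reacting atoms? In the reactant, boron B1 carries two ethyl groups and is joined to the methylene carbon C5. C5 is joined to the carbonyl carbon C2, and C2 bears the oxygen O7 as well as a methylene group that carries an acetate ester through its oxygen. What is O7 bonded to? In the reactant, to C2 alone, by a double bond. As drawn, from left to right, this step is a 1,3-shift of boron from carbon to oxygen in an alpha-boryl ketone. Which bonds change between these atoms? B1-C5 breaks and B1-O7 forms, so boron now bears the two ethyl groups and O7. C2-O7 drops to a single bond and C5-C2 rises to a double bond, which leaves C5 as a terminal methylene end. Counted from the reactant at its lowest located minimum: electronic energies, gas phase, geometries from B3LYP-D3(BJ)/def2-SVP throughout. From B3LYP-D3(BJ)/def2-SVP to ωB97M-V/def2-TZVP this step's barrier goes from 14.0 kcal/mol to 11.7 kcal/mol: by -2.3 kcal/mol. Of its class 88 steps are computed alike: for them that move has a median of -1.7 kcal/mol, and eight of ten lie between -2.7 kcal/mol and -0.8 kcal/mol: this step lies inside that span. For a next step computed alike, put the ωB97M-V/def2-TZVP barrier at the B3LYP-D3(BJ)/def2-SVP barrier plus the class's median, allowance 1.0 kcal/mol: the sum lay that near in eight of ten or more of the steps counted. With nothing added this step's barriers at B3LYP-D3(BJ)/def2-SVP and at ωB97M-V/def2-TZVP lie 2.3 kcal/mol apart; once the median is added the distance is 0.6 kcal/mol (the sum: 12.3 kcal/mol): within the allowance. This step belongs to the 88 steps counted.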